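What did the forecaster have to go on? It had the two drawn structures, the list of bonds that change, and the method that was to be used. It had no energy, no length and no bond order from any calculation.

The drawn reaction is `C[CH2:5][OH:7].O=[C:2]=[NH:3]>>C[CH:5]=[O:7].O=[CH:2][NH2:3]`. To name the two molecules, partner A is `C[CH2:5][OH:7]`, which bears C5, H5, O7 and H7, and partner B is `[NH:3]=[C:2]=O`, which bears C2 and N3. Two hydrogens change hands. C5-H5 breaks and C2-H5 forms; O7-H7 breaks and N3-H7 forms. C5-O7 rises to a double bond, and N3-C2 drops to a single bond. The six reacting atoms close a ring at the transition state.

How high should the climb be? The forecaster reasoned that two hydrogens must move in one motion while both carbons rehybridize. It expected the transfer of H5 between the two carbons to be the harder part of the motion. The forecaster thought that the methyl group on C5 would help somewhat with developing positive character. It reasoned that C2 should accept H5 reasonably, because that carbon stands between two heteroatoms. With no catalyst at hand, the forecaster expected these helps to leave a real climb.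

Where should the saddle point lie? The forecaster judged that the bonds traded on the two sides would roughly balance in energy. With no push from either side it expected a transition state about midway. The forecaster pictured C5-H5 as stretched clearly beyond its usual length, and it expected O7-H7 to be stretched to a milder degree.

What does the geometry look like? At the start the calculation gives a C5-H5 distance of 1.11 Å at the reactant end of the path and an O7-H7 distance of 0.97 Å. The saddle point shows 1.39 Å for C2-H5 and 1.26 Å for N3-H7 and 1.31 Å for C5-H5 and 1.21 Å for O7-H7 at the transition state.

How far have the bonds changed there? A word on the measure: the bond orders are of Wiberg's kind, in the IAO basis and the charges are IAO charges, at B3LYP-D3(BJ)/def2-SVP. By that measure the four forming and breaking bonds have made 49% of their change in bond order on average at the transition state. The calculation also gives a synchronicity of 0.95 at the transition state, and along the path the bonds change in one stage.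

What does the climb cost? On the convention: unless something else is named, an energy here is an electronic energy at ωB97M-V/def2-TZVP on geometries from B3LYP-D3(BJ)/def2-SVP in the gas phase, and a barrier is counted from the separated molecules. The calculation gives a 38.7 kcal/mol barrier in electronic energy above the separated molecules at ωB97M-V/def2-TZVP//B3LYP-D3(BJ)/def2-SVP in the gas phase. For the whole step it gives a reaction energy of -1.4 kcal/mol in electronic energy between the separate, relaxed molecules of the two sides at ωB97M-V/def2-TZVP//B3LYP-D3(BJ)/def2-SVP in the gas phase.

What is the climb made of? In the calculation, the 46.0 kcal/mol of electronic energy to distort partner A, the 28.0 kcal/mol of electronic energy to distort partner B and the electronic interaction energy of -46.1 kcal/mol between them add up to the barrier of 27.9 kcal/mol in electronic energy above the separated molecules at B3LYP-D3(BJ)/def2-SVP in the gas phase.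

Now the verdicts, item by item. On the height: the blind forecast of 36.0 kcal/mol for the barrier in electronic energy above the separated molecules at ωB97M-V/def2-TZVP//B3LYP-D3(BJ)/def2-SVP in the gas phase came out 2.7 kcal/mol too low.

On the place of the saddle point: the blind forecast that the transition state would be central holds: the saddle point is central.

On the carbon-hydrogen bond that breaks: the blind forecast of 1.38 Å for C5-H5 at the transition state came out 0.07 Å too long, which counts as a hit.

On the oxygen-hydrogen bond that breaks: the forecast of 1.18 Å for O7-H7 came out 0.03 Å too short, which counts as a hit.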